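Which bonds have to be made and broken in `C=[C:4](C)[CH:9](ON)[OH:8]>>C=[CH:4]C.NO[CH:9]=[O:8]`? C4-H8 forms, H8-O8 breaks, C4-C9 breaks, and C9-O8 rises to a double bond. By its class are meant the steps of two public data sets, computed anew, that share its pattern of bonds formed, broken and changed in order between the same elements.

Now the reactant. What do you have in `C=[C:4](C)[CH:9]([OH:8])ON`? One molecule with four carbons: a methylene end, C4, a methyl group and C9. C4 carries the double bond to the methylene end, the methyl group and the single bond to C9, and as drawn it bears no hydrogen. What sits at C9? Its own hydrogen, the hydroxyl oxygen O8 with H8 on it, and a second oxygen, which is joined to an amino group. You can see that C4 and O8 are both neighbours of C9.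

Where does H8 go? It starts on O8 and ends on C4. The methylene end, the methyl group, the second oxygen and its amino group carry no labels, and their bonds are drawn the same on both sides. At the saddle point the reacting atoms C9, C4, H8 and O8 form a ring of four atoms.

And what comes out? Two molecules: propene, `C=[CH:4]C`, with the former H8 now on C4, and `NO[CH:9]=[O:8]`, a formate in which C9 bears O8 as its carbonyl oxygen, its own hydrogen and the oxygen that leads to the amino group.

Geometries from B3LYP-D3(BJ)/def2-SVP; on them electronic energies in the gas phase, barriers from the minimum at the reactant end of the path. This step's barrier reads 76.7 kcal/mol at M06-2X/def2-TZVP and 76.0 kcal/mol at ωB97M-V/def2-TZVP, a move by -0.7 kcal/mol. For that change the class's median is -0.3 kcal/mol over 194 steps computed alike; eight of ten lie between -1.2 kcal/mol and 0.0 kcal/mol; this step lies inside that span. Between M06-2X/def2-TZVP and ωB97M-V/def2-TZVP the class's median move is small, -0.3 kcal/mol: on a next step of this class computed alike it is the allowance that counts: 0.9 kcal/mol around the barrier at M06-2X/def2-TZVP with the median added, as in eight of ten or more of these steps. For this step the sum is 76.4 kcal/mol and the barrier at ωB97M-V/def2-TZVP 76.0 kcal/mol: 0.4 kcal/mol apart, within the allowance; with nothing added the two barriers lie 0.7 kcal/mol apart; this step is itself among the 194 steps counted.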